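What does the barrier of this step come to in two kinds of calculation, and what do I allow for on a next step of its kind?

Let us start with the groups on the reacting atoms: a cyano group sits on a carbonyl carbon, and that same carbon carries an isocyanate group through its nitrogen, as the drawing of the whole step has it: `O=C=N[C:5](=O)[C:4]#[N:2]>>O=C=N[C:5](=O)[N+:2]#[C-:4]`. In this step, as in every member of its class, a carbon-nitrogen bond forms and a carbon-carbon bond breaks; the members are steps that start from one molecule, all from two public data sets and recomputed here. The class takes in which changing bonds share an atom and leaves out all else in a structure; in size the members go up to 10 non-hydrogen atoms.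

Now take the atoms one at a time. C5 is the carbonyl carbon, and it has three neighbours: its oxygen, the nitrogen of the isocyanate group, and C4. C4 is the carbon of the cyano group, and N2 is the terminal nitrogen of that group. The reactant is a small open chain that carries no hydrogen atom. In the step, C5-C4 breaks and C5-N2 forms. At the saddle point the reacting atoms C5, C4 and N2 form a ring of three atoms. The product is an isocyano compound: the new C5-N2 bond places N2 on the carbonyl carbon with a formal plus charge, and C4, now bonded to N2 alone, bears a formal minus charge.

Gas phase, electronic energies, barriers from the minimum at the reactant end of the path; the geometries come from B3LYP-D3(BJ)/def2-SVP. From M06-2X/def2-TZVP to ωB97M-V/def2-TZVP this step's barrier goes from 43.4 kcal/mol to 42.5 kcal/mol: by -0.9 kcal/mol. For that change the class's median is -0.6 kcal/mol over 297 steps computed alike; eight of ten lie between -1.4 kcal/mol and +2.3 kcal/mol; this step lies inside that span. The class moves by -0.6 kcal/mol in the median, by less than its allowance; on a single step the median may help or not; for a next step of this class computed alike, add the class's median to its barrier at M06-2X/def2-TZVP and allow 2.9 kcal/mol either way for the barrier at ωB97M-V/def2-TZVP: of the steps counted, eight of ten or more bear that out. Taken as it is, this step's barrier at M06-2X/def2-TZVP misses the one at ωB97M-V/def2-TZVP by 0.9 kcal/mol; with the median added the sum reads 42.8 kcal/mol and misses by 0.3 kcal/mol: within the allowance. This step is one of the 297 steps counted.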